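In the reaction as drawn, `C[C:4](CO)=[CH2:7].Fc1c(F)c(F)c([C:3](=[O:5])[O:10][OH:9])c(F)c1F>>C[C@:4]1(CO)[CH2:7][O:9]1.Fc1c(F)c(F)c([C:3]([OH:5])=[O:10])c(F)c1F`, a methyl group and a hydroxymethyl group sit on the alkene carbon C4, two hydrogens sit on its partner C7, and a pentafluorophenyl ring sits on C3, the carbonyl carbon of the peracid. The step drawn here, read from left to right, is an epoxidation of an alkene by a peracid (the Prilezhaev reaction). The left side holds two molecules: methallyl alcohol, with its double bond between C4 and C7, and pentafluoroperbenzoic acid, whose C3 carries the carbonyl oxygen O5 and the peroxy group made up of O10, O9 and H9. The right side also holds two molecules: an epoxide that carries a hydroxymethyl group, and pentafluorobenzoic acid. The epoxide is a three-membered ring of two carbons and one oxygen. Three bonds are new on the product side, C7-O9, C4-O9 and H9-O5, and two are gone, O9-H9 and O9-O10. O9 passes from O10 to the alkene carbons, and H9 passes from O9 to O5. The C7-C4 bond drops to a single bond. In the acid on the right, the O10-C3 bond rises to a double bond and the C3-O5 bond drops to a single bond, with O5 now the hydroxyl oxygen. In the epoxide, C4 carries four different groups, the methyl group, the hydroxymethyl group, C7 and O9, and it is drawn with one configuration. Electronic energies in the gas phase are used throughout; the two levels differ in how the energy is computed, not in the structures: the geometries are those of B3LYP-D3(BJ)/def2-SVP; reaction energies are differences between the separate, relaxed molecules of the two sides. This step's reaction energy is -53.7 kcal/mol at B3LYP-D3(BJ)/def2-SVP and -50.0 kcal/mol at B3LYP-D3(BJ)/def2-TZVP: the reaction energy shifts by +3.7 kcal/mol. Over 503 counted steps of this class, the median shift is +2.8 kcal/mol and eight of ten fall between +2.3 kcal/mol and +3.4 kcal/mol; among those counted, this step lies over that span. On a further step of the class, the reaction energy at B3LYP-D3(BJ)/def2-TZVP is estimated as the one at B3LYP-D3(BJ)/def2-SVP plus 2.8 kcal/mol; 0.6 kcal/mol is the margin, that span's farthest reach from its median; such a margin covers the move from one level to the other and says nothing of the error left at the second. Worked on this step, -53.7 kcal/mol plus 2.8 kcal/mol makes -50.9 kcal/mol, where B3LYP-D3(BJ)/def2-TZVP gives -50.0 kcal/mol; the two values lie 0.9 kcal/mol apart, outside the margin.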